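`O(c1cc2ncnc(c2cc1O[C:1](=[O:7])[N:3]1[CH2:6][CH2:4][N:8](C(C=C)=O)[CH2:9][C@H:2]1[CH3:5])Nc1ccc2scnc2c1)C`

I start with the rings. A piperazine sits in the middle. Its N3 bears a carbamate, and the carbamate oxygen leads to a quinazoline. That quinazoline holds a methoxy group and, through an amine bridge, a benzothiazole. The piperazine's N8 bears an acryloyl group. C2 carries the methyl C5.

`O(c1cc2ncnc(c2cc1O[C:1](=[O:7])[N:3]1[CH2:6][CH2:4][N:8](C(C=C)=O)[CH2:9][C@H:2]1[CH3:5])Nc1ccc2scnc2c1)C`

I look for what moves. It is the ring C4-C6-N3-C2-C9-N8. The step is a piperazine ring leaving its chair. I turn to the methyl. The chair is the one in which C5 on C2 is axial. A chair lies at the start and a twist-boat at the end. The origin of both geometries and energies is OrbMol v2, a neural network potential.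

The forecaster had only the drawing and the motion. The forecaster saw acyl groups on both ring nitrogens, judged N3 and N8 nearly planar and conjugated with their carbonyls, and reckoned that leaving the chair would cost somewhat less than in a saturated carbocycle, though keeping that conjugation would add cost near the top of the barrier. C5 was taken to sit axial for good reason, since an equatorial methyl on C2 would lie almost in the plane of the carbamate and clash with O7 or the aryloxy group. In the twist-boat, the forecaster reasoned, C5 could stay roughly pseudo-axial and lose part of its transannular contact. Eclipsing along C4-C6 and C2-C9 still placed the twist-boat clearly above the chair, though by less than in a simple hydrocarbon ring. The quinazoline and acryloyl groups were judged remote, free to rotate along with only minor effects, but the premise is mistaken for the acryloyl group, which is joined directly to the ring at N8 by an amide bond that resists rotation.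

Now I read the calculation. The zero is the starting minimum, with gas-phase electronic energy. I find a climb of 7.9 kcal/mol to the saddle point. The path was traced from one starting conformer. On the barrier the forecaster offered 9.5 kcal/mol, which is 1.6 kcal/mol too high. The end lies 2.0 kcal/mol above the start. The guess of 4.0 kcal/mol for the end minus the start proved 2.0 kcal/mol too high. I also get a barrier of 5.9 kcal/mol for the way back. The ring's puckering amplitude goes from 0.54 Å in the chair to 0.55 Å at the saddle point and to 0.72 Å in the twist-boat. The departure from flat about N3-C1 measures about 5° at the saddle point. The potential stands in for ωB97M-V in def2-TZVPD. Whether this chair is the lower of the two was not computed. This is the first leg of a ring inversion; the way on to the other chair was not computed.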